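Question: for the step `CCC(=O)[C:1](/[CH:2]=[CH:4]/COC[CH:3]=[CH2:6])=[CH2:5]>>CCC(=O)[C:1]1=[CH:2][C@H:4]2COC[C@@H:3]2[CH2:6][CH2:5]1`, how high is the barrier, how long are the two forming bonds at the transition state, and where on the path does that transition state stand?

Answer: on seeing the structures, the forecaster reasoned that the four carbons C5, C1, C2 and C4 would act as the diene and that the terminal alkene C3-C6 would be its partner. The step drawn here, read from left to right, is an intramolecular Diels-Alder reaction.

The drawing can be read directly. In the reactant, C5, C1, C2 and C4 form an unbroken chain of four carbons with alternating double and single bonds. A propanoyl group sits on C1, and a chain of carbon, oxygen and carbon ties C4 to C3. Two bonds form: C4-C3 closes a five-membered ring that holds the oxygen, and C5-C6 closes a six-membered ring. C2-C1 rises to a double bond, while C4-C2, C1-C5 and C3-C6 each drop to a single bond. In the product the ketone still stands on C1, next to the new double bond.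

The forecaster reasoned that the alkene partner would carry no activation of its own. It thought the acyl group on C1 would lower the frontier orbital of the diene only mildly. The forecaster expected no strongly matched pairing from these two partners. It reasoned that the tether would do the main work by holding the partners near each other. The short tether should also force a pinched approach and add a cost at the transition state. The forecaster concluded that the barrier should lie somewhat above that of an activated reaction between two separate molecules.

The tethered bond C4-C3 was thought to be held close by the short linker. The forecaster expected it to be appreciably shorter at the transition state than the untethered bond C5-C6. Each forming bond should stay short of its product length and yet be shortened from the reactant. The diene should have lost its conjugation only in part, and the new double bond between C1 and C2 should be only partly formed. The forecaster concluded that the transition state would be central.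

The saddle point of the step carries a single imaginary frequency of 430i cm-1. Along the path the bonds change in one stage. C4-C3 makes up 38% of the stretching of the two forming bonds in the imaginary mode, and C5-C6 makes up 62% of the stretching of the two forming bonds in the imaginary mode.

The geometry of that saddle point comes next. The optimised structure has a C4-C3 distance of 2.28 Å at the transition state. The forecast of 2.15 Å for C4-C3 turned out 0.13 Å too short, which counts as a hit. For the other forming bond, the computed value is a C5-C6 distance of 2.29 Å. The forecast of 2.45 Å for C5-C6 turned out 0.16 Å too long. Side by side, C4-C3 at the transition state, 2.28 Å, and C5-C6, 2.29 Å, are about the same. Once closed, the ring bonds show a C4-C3 distance of 1.53 Å at the product end of the path and a C5-C6 distance of 1.54 Å.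

The height of the step is the next question. What follows is electronic energy at ωB97X-D/def2-SVP on geometries from B3LYP-D3(BJ)/def2-SVP in the gas phase, with each barrier counted from the minimum at the reactant end of the path, wherever nothing else is named. With the saddle point and the minima on both sides kept as optimised at B3LYP-D3(BJ)/def2-SVP, the barrier in electronic energy above the minimum at the reactant end of the path in the gas phase comes to 16.6 kcal/mol at B3LYP-D3(BJ)/def2-SVP, 14.5 kcal/mol at PBE0-D3(BJ)/def2-SVP, 21.2 kcal/mol at ωB97M-V/def2-TZVP, 21.7 kcal/mol at ωB97X-D/6-311+G(d,p) and 21.1 kcal/mol at ωB97X-D/def2-SVP. The blind forecast of 26.0 kcal/mol for the barrier in electronic energy above the minimum at the reactant end of the path at ωB97X-D/def2-SVP//B3LYP-D3(BJ)/def2-SVP in the gas phase turned out 4.9 kcal/mol too high. The step as a whole comes with a reaction energy of -46.9 kcal/mol at ωB97X-D/def2-SVP//B3LYP-D3(BJ)/def2-SVP in the gas phase, in electronic energy, between the minima at the two ends of the path. A continuum medium is the next setting to try. The barrier, counted from the reactant at its lowest located minimum, falls by 1.3 kcal/mol on the way from the gas phase into the SMD (solvation model based on density) continuum model of acetonitrile, at B3LYP-D3(BJ)/def2-SVP, in electronic energy. The barrier, counted from the reactant at its lowest located minimum, moves by 0.7 kcal/mol on the way from the gas phase into the SMD (solvation model based on density) continuum model of toluene, at B3LYP-D3(BJ)/def2-SVP, in electronic energy: the two values count as about the same.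

The last matter is the position of the saddle point on the path. By bond order is meant the Wiberg bond order in the IAO basis, by charge the IAO charge, at B3LYP-D3(BJ)/def2-SVP. The forming bonds show a C4-C3 bond order of 0.28 at the transition state and a C5-C6 bond order of 0.35. Within the old diene unit the calculation has a C2-C1 bond order of 1.29, a C4-C2 bond order of 1.54 and a C1-C5 bond order of 1.48. The alkene bond stands at a C3-C6 bond order of 1.56. C4-C3 stands at 29% of its change in bond order, and C5-C6 stands at 34% of its change in bond order. On average the two forming bonds stand at 31% of their change in bond order. The blind forecast that the transition state would be central does not hold: the transition state is early.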